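Start with what sits on the reacting atoms. The azide `N#CC[N:1]=[N+:2]=[N-:8]` carries a cyanomethyl group on N1, while N8 at the other end of the three-nitrogen chain carries nothing. The vinyl ether `[CH2:7]=[CH:3]OC(C)C` has its isopropoxy group on C3, and C7 is a plain methylene end. In the step `N#CC[N:1]=[N+:2]=[N-:8].CC(C)O[CH:3]=[CH2:7]>>CC(C)O[C@@H:3]1[N:8]=[N:2][N:1](CC#N)[CH2:7]1` two new bonds appear: N1-C7 forms and N8-C3 forms. That closes the five-membered ring of `CC(C)O[C@H]1CN(CC#N)N=N1`, in which the isopropoxy carbon is attached to the unsubstituted nitrogen and the methylene carbon to the nitrogen with the cyanomethyl group.

From the structures alone, the forecaster pictured both new bonds being made in a single pass with no intermediate. The forecaster reasoned that the isopropoxy group pushes electron density toward C7, and it reasoned that the cyanomethyl group makes the azide a readier acceptor than a simple alkyl azide would be. The forecaster thought the natural pairing would join C7 to N8, so this opposite pairing should get a weaker orbital interaction and a correspondingly raised barrier. It reasoned that the oxygen next to C3 could steady any positive charge there, which should limit the penalty. For the reaction energy, the forecaster argued that trading two pi bonds for two sigma bonds and a ring should release a good deal of energy.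

Now the energies, and first their convention: the level is ωB97M-V/def2-TZVP//B3LYP-D3(BJ)/def2-SVP in the gas phase and the energies are given in electronic energy, unless something else is named; a barrier is counted from the separated molecules. For the climb to the saddle point the calculation gives a 21.4 kcal/mol barrier in electronic energy above the separated molecules at ωB97M-V/def2-TZVP//B3LYP-D3(BJ)/def2-SVP in the gas phase. The blind forecast of 22.0 kcal/mol for the barrier in electronic energy above the separated molecules at ωB97M-V/def2-TZVP//B3LYP-D3(BJ)/def2-SVP in the gas phase was 0.6 kcal/mol too high, which counts as a hit. The ring closure as a whole comes with a -32.1 kcal/mol reaction energy in electronic energy between the separate, relaxed molecules of the two sides at ωB97M-V/def2-TZVP//B3LYP-D3(BJ)/def2-SVP in the gas phase. On that side of the ledger, the blind forecast of -32.0 kcal/mol for the reaction energy in electronic energy between the separate, relaxed molecules of the two sides at ωB97M-V/def2-TZVP//B3LYP-D3(BJ)/def2-SVP in the gas phase was 0.1 kcal/mol too high, which counts as a hit.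

That barrier is one of several numbers that belong to this same saddle point. The starting point of the count is one choice. The two partners can sit together as a complex, and from there the same saddle point means a 26.4 kcal/mol barrier in electronic energy above the complex of the two partners at ωB97M-V/def2-TZVP//B3LYP-D3(BJ)/def2-SVP in the gas phase. At the level of the geometry itself, counted from the complex of the two partners the barrier in electronic energy at B3LYP-D3(BJ)/def2-SVP in the gas phase is 6.6 kcal/mol higher than counted from the separated molecules. Keep basis-set superposition in mind: with a double-zeta basis, partners that sit close use each other's basis functions, so the complex and the saddle point both come out a few kcal/mol too low relative to the separated molecules.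

The level is another choice. Here, with the saddle point and the minima on both sides kept as optimised at B3LYP-D3(BJ)/def2-SVP, the barrier in electronic energy above the separated molecules in the gas phase comes to 14.9 kcal/mol at B3LYP-D3(BJ)/def2-SVP, 18.8 kcal/mol at B3LYP/6-31G(d), 19.1 kcal/mol at M06-2X/6-31G(d), 19.8 kcal/mol at ωB97X-D/def2-SVP and 21.4 kcal/mol at ωB97M-V/def2-TZVP.

The medium comes last. For the polar solvent, going from the gas phase to a conductor-like polarizable continuum model of acetonitrile at B3LYP-D3(BJ)/def2-SVP, in electronic energy, raises the barrier, counted from the separated molecules, by 1.4 kcal/mol, whereas going from the gas phase to the SMD (solvation model based on density) continuum model of acetonitrile at B3LYP-D3(BJ)/def2-SVP, in electronic energy, moves the barrier, counted from the separated molecules, by 0.2 kcal/mol, which counts as about the same. For the hydrocarbon solvent, going from the gas phase to a conductor-like polarizable continuum model of toluene at B3LYP-D3(BJ)/def2-SVP, in electronic energy, moves the barrier, counted from the separated molecules, by 0.8 kcal/mol, which counts as about the same, and going from the gas phase to the SMD (solvation model based on density) continuum model of toluene at B3LYP-D3(BJ)/def2-SVP, in electronic energy, moves the barrier, counted from the separated molecules, by 1.0 kcal/mol, which counts as about the same.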